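Read from the structures as drawn, both carbons in `[H]/[N:5]=[C:8](\O)[CH:1](O)[NH2:9]>>O[C:8]1([NH2:9])[NH:5][CH:1]1O` carry heteroatoms: C8 bears a hydroxyl group and a double bond to N5, and its neighbour C1 bears a second hydroxyl group, one hydrogen and the amino nitrogen N9. Its class: steps of two public data sets, computed anew, in which bonds between the same elements form, break and change their order in the same pattern.

The reactant is an open chain with no ring and no formal charge. Its C8 end is an imidic acid unit, in which N5 bears one hydrogen and has C8 as its sole partner among the heavier atoms. Its C1 end is a hemiaminal carbon, holding oxygen and nitrogen on the same centre. N9 is a primary amino group with two hydrogens, and C1 is its sole partner among the heavier atoms. The two carbons stay bonded to each other throughout, and each keeps its hydroxyl group. No hydrogen changes its atom, and reactant and product are isomers.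

The changes lie in the bonds to the two nitrogens. C1-N9 breaks, and the amino group leaves C1. C8-N9 forms, and the same nitrogen is now bound to the neighbouring carbon. C8-N5 drops to a single bond, and C1-N5 forms. At the saddle point the reacting atoms form a ring of four atoms: C1, N9, C8 and N5.

The product is an aziridine, whose new three-membered ring consists of C8, N5 and C1. Its ring nitrogen N5 bears one hydrogen, C8 now bears both the hydroxyl group and the amino group, and C1 bears its hydroxyl group and one hydrogen.

The geometries come from B3LYP-D3(BJ)/def2-SVP; the barriers, electronic energies in the gas phase, count from the minimum at the reactant end of the path. This step's barrier is 91.4 kcal/mol at M06-2X/def2-TZVP and 90.2 kcal/mol at ωB97M-V/def2-TZVP: it moves by -1.2 kcal/mol. In its class, 101 steps computed alike, the same change comes to -0.8 kcal/mol in the median and to between -1.9 kcal/mol and +0.4 kcal/mol in eight of ten: this step lies inside that span. For a next step of this class computed alike: add the class's median to the barrier at M06-2X/def2-TZVP and allow for 1.2 kcal/mol: in eight of ten or more of these steps the sum lay that near the barrier at ωB97M-V/def2-TZVP. This step's own sum, 90.6 kcal/mol, misses its barrier at ωB97M-V/def2-TZVP by 0.4 kcal/mol: within the allowance; with nothing added the two barriers lie 1.2 kcal/mol apart; this step is itself among the 101 steps counted.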